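`[BH3-:8][NH3+:6].CCOC(=O)C(C)(C)[CH:9]=[O:7]`

Left side first, the groups at the reacting atoms as drawn. In the amine borane, B8 and N6 are bonded to each other; B8 carries three hydrogens, H8 among them, and a formal minus charge, while N6 carries three hydrogens, H6 among them, and a formal plus charge. The other molecule is an aldehyde: C9 has one hydrogen and a double bond to O7, and next to it stands a carbon with two methyl groups and an ethyl ester group. The step as drawn: `[BH3-:8][NH3+:6].CCOC(=O)C(C)(C)[CH:9]=[O:7]>>[BH2:8][NH2:6].CCOC(=O)C(C)(C)[CH2:9][OH:7]`. As drawn, from left to right, this step is a transfer of two hydrogens from an amine borane to a carbonyl group. Now the right side. The first product has B8 bonded to N6, with two hydrogens on each atom and no formal charges. The second product is the alcohol of that aldehyde: C9 has two hydrogens, the former H8 one of them, and O7 is a hydroxyl oxygen carrying the former H6. H6 passes from N6 to O7: H6-N6 is lost and H6-O7 forms. H8 passes from B8 to C9: B8-H8 is lost and H8-C9 forms. C9-O7 drops to a single bond. The energies are electronic, in the gas phase; a reaction energy is the difference between the separate, relaxed molecules of the two sides; both levels are run on one set of geometries, from B3LYP-D3(BJ)/def2-SVP. For this step the calculation gives a reaction energy of -29.8 kcal/mol at M06-2X/def2-TZVP and of -27.4 kcal/mol at ωB97M-V/def2-TZVP: the reaction energy shifts by +2.4 kcal/mol. Over 296 counted steps of this class, the median shift is +2.3 kcal/mol and eight of ten fall between +2.0 kcal/mol and +2.7 kcal/mol; among those counted, this step lies inside that span. On a further step of the class, add 2.3 kcal/mol to its reaction energy at M06-2X/def2-TZVP to estimate the one at ωB97M-V/def2-TZVP; 0.4 kcal/mol is the margin, as far as that span reaches from the median; it is the shift's spread that the margin measures: how near either level comes to the true value is another matter. Worked on this step, -29.8 kcal/mol plus 2.3 kcal/mol makes -27.5 kcal/mol; the value computed at ωB97M-V/def2-TZVP is -27.4 kcal/mol, 0.1 kcal/mol away, inside the margin.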